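`C[C:7](C)=[CH2:2].FC(F)(F)[C:8](=[O:9])[O:10][OH:1]>>C[C:7]1(C)[CH2:2][O:1]1.FC(F)(F)[C:8]([OH:9])=[O:10]`

`C[C:7](C(F)(F)F)=[CH2:2].FC(F)(F)[C:8](=[O:9])[O:10][OH:1]>>C[C@:7]1(C(F)(F)F)[CH2:2][O:1]1.FC(F)(F)[C:8]([OH:9])=[O:10]`

The two reactions drawn here belong to one class: read from left to right, each is an epoxidation of an alkene by a peracid (the Prilezhaev reaction).

What stays the same in the methyl member and the trifluoromethyl member is the oxidant, trifluoroperacetic acid. Its carbonyl carbon C8 carries a trifluoromethyl group, the carbonyl oxygen O9 and the peroxy oxygen O10, and O10 is joined to O1, which bears the hydrogen H1. The alkene is a terminal one in each case: the methylene carbon C2 is double-bonded to C7, and C7 carries two carbon groups and no hydrogen.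

The same bonds change in both reactions. O1-O10 breaks and O1-H1 breaks. C2-O1 forms and C7-O1 forms, placing O1 across the alkene, and C2-C7 drops to a single bond. H1-O9 forms on the acid side, where C8-O9 drops to a single bond and O10-C8 rises to a double bond.

The one group that is changed stands on C7. In the methyl member C7 bears two methyl groups; in the trifluoromethyl member it bears one methyl group and one trifluoromethyl group. The varied group therefore sits directly on a reacting atom, the one that takes the new bond to O1.

The products are an epoxide with the ring atoms C2, C7 and O1, the groups on C7 staying in place, and trifluoroacetic acid, with the former H1 on O9 and with O10 as its carbonyl oxygen.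

For either member a barrier is the height above the separated molecules; the energies in both media rest on the geometries optimised in the gas phase; no lower barrier is named where the two lie within 1.0 kcal/mol; the kind of energy and the level stay the same throughout: electronic energy, at B3LYP-D3(BJ)/def2-SVP.

In the gas phase the calculation gives 4.7 kcal/mol for the methyl member and 10.7 kcal/mol for the trifluoromethyl member; between the two lies a gap of 6.0 kcal/mol, the methyl member being the lower.

In a conductor-like polarizable continuum model of toluene the barrier is 3.4 kcal/mol for the methyl member and 9.4 kcal/mol for the trifluoromethyl member; the methyl member's is the lower by 6.0 kcal/mol.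

The change from the gas phase to the conductor-like model of toluene moves the methyl member's barrier by -1.3 kcal/mol and the trifluoromethyl member's by -1.3 kcal/mol; the gap, the trifluoromethyl member's barrier less the methyl member's, stays at +6.0 kcal/mol: no move, to the tenth.

With 549 pairs of 402 reactions of this class counted, the median size of a barrier's move is 0.8 kcal/mol, that of a gap's move 0.3 kcal/mol; 0.7 kcal/mol or less holds for eight of ten gaps; where the gap is called in the gas phase, in 388 pairs, the order holds in the conductor-like model of toluene in 357, turns in none and is too close to call in 31; this pair is one of those counted.

If a further pair of this class is in question, carry the gap over from the gas phase to the conductor-like model of toluene unchanged and allow 0.7 kcal/mol, which covers eight cases of ten; against a gap's 0.3 kcal/mol, a barrier's own median move is 0.8 kcal/mol: twice as much or more; these numbers leave aside how near the continuum model comes to the truth.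

Worked on this pair: a move of 0.0 kcal/mol, within the 0.7 kcal/mol that eight of ten keep; the order of the two holds, with the methyl member the lower in the gas phase as in the conductor-like model of toluene.

How often such an estimate holds was counted on some computed cases of the class; for further cases it may hold less often.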